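What barrier and what reaction energy does the step `CC/[CH:8]=[N+:5](/C)[O-:6].C/[CH:9]=[CH:1]\C(F)(F)F>>CC[C@H:8]1[N:5](C)[O:6][C@@H:1](C(F)(F)F)[C@H:9]1C` have at each of five levels of theory, all on the same optimised structures?

Two new bonds have to be made, C8-C9 and O6-C1. No drawn bond has to break: C8-N5 drops to a single bond, and C9-C1 drops to a single bond. In the drawing, C8 carries the ethyl group, N5 a methyl group, C9 another methyl group and C1 the trifluoromethyl group. The drawn product holds a ring of five atoms, running C8, N5, O6, C1, C9 and back to C8, and the formal charges on N5 and O6 are gone. As drawn, from left to right, this step is a 1,3-dipolar cycloaddition of a nitrone to an alkene.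

At the saddle point the reacting atoms form a ring of five atoms, and the arrangement is exo. The saddle point and the minima on both sides were optimised at B3LYP-D3(BJ)/def2-SVP in gas phase. Each of the other levels is a single point on those structures. How high is the barrier at the level of the geometry? In which direction, and by how much, does each single point shift it? What do the reaction energies come to?

What follows is electronic energy at B3LYP-D3(BJ)/def2-SVP in the gas phase, with each barrier counted from the separated molecules, wherever nothing else is named.

The shifts come first, beginning with the level that differs from the geometry's own in its basis set alone. With B3LYP-D3(BJ)/def2-SVP as the reference, B3LYP-D3(BJ)/def2-TZVP//B3LYP-D3(BJ)/def2-SVP gives a barrier, counted from the separated molecules, that is 7.2 kcal/mol higher, in electronic energy in the gas phase. Next stands a level with that same basis set and another functional. With B3LYP-D3(BJ)/def2-SVP as the reference, PBE0-D3(BJ)/def2-TZVP//B3LYP-D3(BJ)/def2-SVP gives a barrier, counted from the separated molecules, that is 5.2 kcal/mol higher, in electronic energy in the gas phase. The two remaining levels change both functional and basis set. With B3LYP-D3(BJ)/def2-SVP as the reference, ωB97X-D/6-311+G(d,p)//B3LYP-D3(BJ)/def2-SVP gives a barrier, counted from the separated molecules, that is 6.5 kcal/mol higher, in electronic energy in the gas phase. For the last of them, with B3LYP-D3(BJ)/def2-SVP as the reference, M06-2X/6-31G(d)//B3LYP-D3(BJ)/def2-SVP gives a barrier, counted from the separated molecules, that is 1.4 kcal/mol higher, in electronic energy in the gas phase.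

Now the barriers themselves, beginning with the reference. The calculation places the saddle point at a barrier of 8.4 kcal/mol above the separated molecules, in electronic energy at B3LYP-D3(BJ)/def2-SVP in the gas phase. The single points then come in the same order of levels. The first of them gives a barrier of 15.6 kcal/mol above the separated molecules, in electronic energy at B3LYP-D3(BJ)/def2-TZVP//B3LYP-D3(BJ)/def2-SVP in the gas phase. The second gives a barrier of 13.6 kcal/mol above the separated molecules, in electronic energy at PBE0-D3(BJ)/def2-TZVP//B3LYP-D3(BJ)/def2-SVP in the gas phase. The third yields a barrier of 14.9 kcal/mol above the separated molecules, in electronic energy at ωB97X-D/6-311+G(d,p)//B3LYP-D3(BJ)/def2-SVP in the gas phase. The fourth yields a barrier of 9.8 kcal/mol above the separated molecules, in electronic energy at M06-2X/6-31G(d)//B3LYP-D3(BJ)/def2-SVP in the gas phase.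

The two ends of the path remain, again beginning with the reference. The computed step has a reaction energy that comes to -28.6 kcal/mol between the separate, relaxed molecules of the two sides, in electronic energy at B3LYP-D3(BJ)/def2-SVP in the gas phase. The first single point gives a reaction energy that comes to -19.1 kcal/mol between the separate, relaxed molecules of the two sides, in electronic energy at B3LYP-D3(BJ)/def2-TZVP//B3LYP-D3(BJ)/def2-SVP in the gas phase. The second gives a reaction energy that comes to -28.2 kcal/mol between the separate, relaxed molecules of the two sides, in electronic energy at PBE0-D3(BJ)/def2-TZVP//B3LYP-D3(BJ)/def2-SVP in the gas phase. The third yields a reaction energy that comes to -29.0 kcal/mol between the separate, relaxed molecules of the two sides, in electronic energy at ωB97X-D/6-311+G(d,p)//B3LYP-D3(BJ)/def2-SVP in the gas phase. The fourth yields a reaction energy that comes to -38.8 kcal/mol between the separate, relaxed molecules of the two sides, in electronic energy at M06-2X/6-31G(d)//B3LYP-D3(BJ)/def2-SVP in the gas phase.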